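A: In `COC(=O)[C@@]1(Cl)C[C@@H:9]2[CH:2]=[CH:5][C@H:4]1[C:1](=O)[O:7]2>>O=[C:1]=[O:7].COC(=O)[C@@]1(Cl)C[CH:9]=[CH:2][CH:5]=[CH:4]1` two bonds have to break, C4-C1 and C9-O7, and no new bond has to form.

B: What leaves, and what stays behind?

A: C1 and O7 leave with the second oxygen as one small molecule, and O7-C1 rises to a double bond. The six-membered carbon ring stays, with the ester group and the chlorine on one carbon. In that ring C5-C2 drops to a single bond, while C4-C5 and C2-C9 each rise to a double bond. The step drawn here, read from left to right, is a retro-Diels-Alder loss of carbon dioxide from the bicyclic adduct of a 2-pyrone and an alkene.

B: Where was the geometry found?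

A: The saddle point and the minima on both sides were optimised at B3LYP-D3(BJ)/def2-SVP in the gas phase. The levels B3LYP/def2-SVP and ωB97X-D/def2-TZVP are single points on those geometries.

B: Then three questions stand open. How high is the barrier at each of these levels? What does the reaction energy come to at each? And how far does each single point lie from the geometry's own level?

A: Unless something else is named, an energy here is an electronic energy at B3LYP-D3(BJ)/def2-SVP in the gas phase and a barrier is counted from the reactant at its lowest located minimum. For this saddle point the calculation has a barrier of 30.3 kcal/mol above the reactant at its lowest located minimum, in electronic energy at B3LYP-D3(BJ)/def2-SVP in the gas phase.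

B: And B3LYP/def2-SVP?

A: That single point yields a barrier of 30.9 kcal/mol above the reactant at its lowest located minimum, in electronic energy at B3LYP/def2-SVP//B3LYP-D3(BJ)/def2-SVP in the gas phase.

B: And ωB97X-D/def2-TZVP?

A: Here the saddle point comes out with a barrier of 35.6 kcal/mol above the reactant at its lowest located minimum, in electronic energy at ωB97X-D/def2-TZVP//B3LYP-D3(BJ)/def2-SVP in the gas phase.

B: Now leave the saddle point and take the two ends of the step, in the same order of levels.

A: The computed value for the geometry's own level is a reaction energy of -6.2 kcal/mol between the separate, relaxed molecules of the two sides, in electronic energy at B3LYP-D3(BJ)/def2-SVP in the gas phase. The first single point yields a reaction energy of -12.7 kcal/mol between the separate, relaxed molecules of the two sides, in electronic energy at B3LYP/def2-SVP//B3LYP-D3(BJ)/def2-SVP in the gas phase. The second yields a reaction energy of -8.8 kcal/mol between the separate, relaxed molecules of the two sides, in electronic energy at ωB97X-D/def2-TZVP//B3LYP-D3(BJ)/def2-SVP in the gas phase.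

B: Back to the barrier, then, and to the third question. Take the first single point.

A: In electronic energy in the gas phase, the change from B3LYP-D3(BJ)/def2-SVP to B3LYP/def2-SVP//B3LYP-D3(BJ)/def2-SVP moves the barrier, counted from the reactant at its lowest located minimum, by 0.6 kcal/mol: the two values count as about the same.

B: And the second single point?

A: In electronic energy in the gas phase, the change from B3LYP-D3(BJ)/def2-SVP to ωB97X-D/def2-TZVP//B3LYP-D3(BJ)/def2-SVP raises the barrier, counted from the reactant at its lowest located minimum, by 5.3 kcal/mol.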